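Question: which bonds change in the step `C=[C:4]([CH2:5]C)[C:9](C)(C)[CH:6]=O>>C=[C:4]=[C:9](C)C.C[CH2:5][CH:6]=O`, and what barrier does it carry? The reacting atoms of the aldehyde `C=[C:4]([CH2:5]C)[C:9](C)(C)[CH:6]=O` are four carbons in a chain. At one end stands the formyl carbon C6, which bears its oxygen and one hydrogen. Bonded to it is C9, a quaternary carbon with two methyl groups and no hydrogen. Then comes C4, an alkene carbon with a double bond to a terminal methylene group. At the other end stands C5, the methylene carbon of an ethyl group, with two hydrogens and a methyl group. The carbonyl group at C6 and the double bond at C4 are separated by C9. A carbon-carbon bond forms, two carbon-carbon bonds break and a carbon-carbon single bond becomes a double bond: this pattern the step shares with the other members of its class, steps that start from one molecule, all from two public data sets, all recomputed at one level. For the class it counts which bonds change and which of them share an atom, nothing else in the molecule; no member has more than 10 non-hydrogen atoms. C5 and C6 stand at the two ends of the chain, and C5-C6 forms between them. C9-C6 breaks, which takes the formyl carbon off the quaternary centre, and C5-C4 breaks, which takes the ethyl group off the alkene carbon. C9-C4, a single bond in the reactant, rises to a double bond. At the saddle point C4, C5, C6 and C9 make up a ring of four atoms. The products are the allene `C=[C:4]=[C:9](C)C`, in which C4 now bears two double bonds, and propanal `C[CH2:5][CH:6]=O`, in which C6 now bears the ethyl group through C5. The two barriers are taken from the minimum at the reactant end of the path; one level serves throughout, B3LYP-D3(BJ)/def2-SVP, for geometries and harmonic frequencies too; free energies are for an ideal gas at 1 atm, 298.15 K; in this class one molecule passes through the saddle point. From electronic to Gibbs free energy a barrier adds three changes: zero-point energy, thermal enthalpy, and entropy times minus the temperature. This step has an electronic barrier of 98.1 kcal/mol; in free energy it stands at 94.4 kcal/mol: a correction of -3.7 kcal/mol. One molecule keeps its translation and nearly all its rotation: the entropy term alone comes to -0.4 kcal/mol. 406 steps counted for the class: a median correction of -2.1 kcal/mol, four in five between -3.5 kcal/mol and -1.0 kcal/mol; this step's correction lies under that range. On a further step of the class take 2.1 kcal/mol off the electronic barrier and keep a margin of 1.4 kcal/mol: that held in at least four of five counted steps. Applied here the rule yields 96.0 kcal/mol, the calculation 94.4 kcal/mol; that leaves 1.6 kcal/mol, which is outside the margin.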